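`O=C[C:6]([CH:7]=[CH2:3])=[CH2:8].C[C:1](c1ccco1)=[S:4]>>C[C@:1]1(c2ccco2)[CH2:8][C:6](C=O)=[CH:7][CH2:3][S:4]1`

`O=C[C:6]([CH:7]=[CH2:3])=[CH2:8].C[C:1](c1ccccc1)=[S:4]>>C[C@:1]1(c2ccccc2)[CH2:8][C:6](C=O)=[CH:7][CH2:3][S:4]1`

Each of the two reactions drawn here, read from left to right, is a hetero-Diels-Alder reaction of a diene with a thiocarbonyl compound.

The single change between the two structures is the group on C1 of the thioketone: a 2-furyl group in the 2-furyl member, a phenyl group in the phenyl member. The 2-furyl group is a five-membered ring of four carbons and one oxygen, bound to C1 through the ring carbon next to that oxygen; the phenyl group is a six-membered ring of carbons. In both thioketones C1 also carries a methyl group and is doubly bonded to S4. The diene is one and the same molecule in both members: its four carbons run C8, C6, C7, C3, with C8-C6 and C7-C3 drawn double, C6-C7 drawn single, and a formyl group on the inner carbon C6.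

In both members C8-C1 forms at the thiocarbonyl carbon and C3-S4 forms at the sulfur, and nothing breaks as drawn. C8-C6 drops to a single bond, C7-C3 drops to a single bond, C1-S4 drops to a single bond, and C6-C7 rises to a double bond. The changed group is attached directly to C1, an atom that gains a bond. Each product is a six-membered ring of C1, C8, C6, C7, C3 and S4, with the formyl group on C6 and with C1 drawn as a stereocentre bearing the methyl group and the ring of its member.

The geometries come from the gas phase for both media; the zero of both barriers is the separated molecules; gaps of 1.0 kcal/mol or less are left uncalled; the barriers are given in electronic energy, all of them at B3LYP-D3(BJ)/def2-SVP. In the gas phase the barrier is 4.9 kcal/mol for the 2-furyl member and 3.9 kcal/mol for the phenyl member; the gap, 1.0 kcal/mol, is too close to call. In a conductor-like polarizable continuum model of acetonitrile, the 2-furyl member has a barrier of 6.3 kcal/mol and the phenyl member one of 4.6 kcal/mol; the phenyl member's is the lower by 1.7 kcal/mol. The 2-furyl member's barrier moves by +1.4 kcal/mol from the gas phase to the conductor-like model of acetonitrile, the phenyl member's by +0.7 kcal/mol; the gap, the phenyl member's barrier less the 2-furyl member's, goes from -1.0 kcal/mol to -1.7 kcal/mol: a move of 0.7 kcal/mol. Taking the counted pairs of the class together, 80 pairs of 107 reactions, by size, the median move is 0.8 kcal/mol for a barrier and 0.4 kcal/mol for a gap, and eight gaps of ten move by 0.7 kcal/mol or less; 57 of the pairs have a gap that is called in the gas phase: in the conductor-like model of acetonitrile the order is kept in 55 of these, turned round in none and too close to call in 2; this pair is one of those counted. For a further pair of this class, the gap in the conductor-like model of acetonitrile is usually found within 0.7 kcal/mol of the gap in the gas phase; against a gap's 0.4 kcal/mol, a barrier's own median move is 0.8 kcal/mol: twice as much or more; none of these numbers says how accurate the continuum model is. This pair's own move of the gap, 0.7 kcal/mol, lies within the 0.7 kcal/mol that covers eight cases of ten; in the gas phase the two are too close to call; in the conductor-like model of acetonitrile the phenyl member has the lower barrier.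

How often such an estimate holds was counted on some computed cases of the class; for further cases it may hold less often.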